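`C[C:5](=[O:2])[O:7][CH2:8][CH2:6]OC(=O)C(F)(F)F`

H6-O2 forms, H6-C6 breaks and C8-O7 breaks in the reaction `C[C:5](=[O:2])[O:7][CH2:8][CH2:6]OC(=O)C(F)(F)F>>C[C:5]([OH:2])=[O:7].O=C(O[CH:6]=[CH2:8])C(F)(F)F`. The step drawn here, read from left to right, is an ester pyrolysis (syn elimination of an acid from a carboxylic or carbonic ester).

Read from the left, the starting material `C[C:5](=[O:2])[O:7][CH2:8][CH2:6]OC(=O)C(F)(F)F` is a diester of ethylene glycol: a two-carbon chain, C8 joined to C6, with an acetate on one end and a trifluoroacetate on the other. The products are acetic acid, `CC(=O)O`, and vinyl trifluoroacetate, `C=COC(=O)C(F)(F)F`. One molecule goes in and two come out, and nothing else takes part.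

Take the bonds one at a time. H6 starts on C6 and ends on O2, the carbonyl oxygen of the acetate: H6-C6 breaks and H6-O2 forms. C8-O7 breaks, and that cuts the acetate loose from the chain. This makes one bond formed and two broken. Three further bonds change their order. C6-C8 rises to a double bond, and this is the vinyl group of the second product. O7-C5 rises to a double bond, and C5-O2 drops to a single bond. The two oxygens of the acetate trade roles: O2 goes in as the carbonyl oxygen and comes out as the hydroxyl oxygen of the acid, while O7 goes in tied to the chain and comes out as the carbonyl oxygen.

Now for what sits on those atoms as drawn. C6 carries H6, a second hydrogen and the oxygen of the trifluoroacetate, whose carbonyl carbon bears the trifluoromethyl group. That oxygen stays on C6, and the whole trifluoroacetate comes through the step intact, ending up on a vinyl carbon. C8 carries two hydrogens and O7, and it keeps both hydrogens. C5 carries a methyl group besides its two oxygens. The chain itself has no alkyl group on either carbon. At the saddle point the reacting atoms form a ring of six atoms, running H6, O2, C5, O7, C8, C6 and back to H6.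

Energies are electronic, at B3LYP-D3(BJ)/def2-SVP in the gas phase, counted from the minimum at the reactant end of the path; how far a bond has come means the share made of its change in Wiberg bond order between the path's two ends. The barrier comes to 51.3 kcal/mol, the reaction energy to +15.4 kcal/mol. The saddle point has H6-O2 at 1.16 Å (bond order 0.49), H6-C6 at 1.48 Å (bond order 0.35) and C8-O7 at 1.84 Å (bond order 0.49). There the three forming and breaking bonds have come 56% of their way on the mean; in its class, 54 steps computed alike, the median is 53% and eight of ten lie between 50% and 55%: this step lies at the upper edge of that span. Up to a reaction energy of +9.6 kcal/mol, their median, these steps make up the less uphill half, with saddle points at a median of 52%; the other half at 54%: in this class the two halves do not part clearly; this step is of the more uphill half. Beside two other classes computed alike, from the most downhill on, each with its median reaction energy and the median of how far the bonds have come at its saddle points: an intramolecular Diels-Alder reaction, 166 steps: -36.3 kcal/mol, 35%; a 4 pi electrocyclic ring closure of a pentadienyl cation, 43 steps: -19.5 kcal/mol, 29%; this step's class, 54 steps: +9.6 kcal/mol, 53%.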